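In `Fc1ccc(C[S:6][O:9][CH2:7][C:3]#[CH:2])cc1>>Fc1ccc(C[S@:6]([CH:2]=[C:3]=[CH2:7])=[O:9])cc1`, the sulfur S6 carries a benzyl group through its methylene carbon, and the benzene ring of that group bears fluorine para to the methylene. The other neighbour of S6 is the oxygen O9, joined to it by a single bond. O9 in turn is bonded to C7, a methylene carbon, which stands next to the alkyne carbon C3. C3 is triple-bonded to C2, the terminal alkyne carbon, which bears one hydrogen. The reactant is an open chain with divalent sulfur and a sulfur-oxygen single bond at one end of a three-carbon unit and a terminal alkyne at the other. At the transition state, S6, O9, C7, C3 and C2 form a ring of five atoms. The C7-O9 bond breaks, and in the same step the new bond C2-S6 forms, linking the terminal alkyne carbon to sulfur. O9-S6 rises to a double bond, C3-C7 rises to a double bond, and C2-C3 drops from a triple to a double bond. The product is an allene with C3 as its central carbon, hydrogen and sulfur on C2, and a terminal methylene at C7, and S6 is drawn as a stereocentre.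

For this reaction's class there is a card (the numbers of one class's reactions, counted together), made from 38 reactions that we computed ourselves; as drawn, each is a [2,3]-sigmatropic rearrangement of a propargylic sulfenate to an allenyl sulfoxide; all of them start from a prop-2-ynyl sulfenate whose sulfur stands on a CH2 group. Measured from the minimum at the reactant end of the path, every barrier here is an electronic energy at ωB97M-V/def2-TZVP//B3LYP-D3(BJ)/def2-SVP in the gas phase. The card's median barrier is 23.1 kcal/mol, and eight of ten of its barriers lie between 22.3 kcal/mol and 24.0 kcal/mol. Estimating each member by the median of all the others gives a mean absolute error of 0.5 kcal/mol, and 100% of the members come out within two kcal/mol. The card's estimate for this reaction, made without it, comes to 23.1 kcal/mol. This reaction's own calculation finds a barrier of 23.2 kcal/mol. The range of eight in ten of the card's barriers has this one inside it. The estimate is 0.1 kcal/mol too low; this miss is smaller than the card's mean error, 0.5 kcal/mol. At the saddle point, for C2-S6 the card's middle eight tenths run from 2.27 Å to 2.37 Å, the card's estimate is 2.32 Å, the calculated length 2.31 Å; for C7-O9 the card's middle eight tenths run from 1.83 Å to 1.94 Å, the card's estimate is 1.87 Å, the calculated length 1.83 Å.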